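The methoxycarbonyl member: `[CH:2]#[N+:5][CH2-:6].COC(=O)[CH:1]=[C:4](C)C>>COC(=O)[C@@H:1]1[CH2:6][N:5]=[CH:2][C:4]1(C)C`. The cyano member: `[CH:2]#[N+:5][CH2-:6].C[C:4](C)=[CH:1]C#N>>C[C:4]1(C)[CH:2]=[N:5][CH2:6][C@@H:1]1C#N`.

Taken from left to right as drawn, the one reaction is a 1,3-dipolar cycloaddition of a nitrile ylide to an alkene and so is the other.

Same in both: the left-hand side holds one nitrile ylide, with C2 at its carbon end, N5 in the middle and C6 at the methylene end, plus an alkene whose double bond joins C1 to C4, with two methyl groups on C4. The right-hand side of each is a single molecule, a five-membered ring with one nitrogen in it. Its ring atoms in order: C1, C6, N5, C2, C4. Two bonds are new on the right, for both members alike: C2-C4 forms and C6-C1 forms. C4-C1 drops to a single bond. The ylide's carbon-nitrogen triple bond is gone, and the ring has a carbon-nitrogen double bond in its place. The formal charges on N5 and C6 are gone as well.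

The changed group: the methoxycarbonyl member has a methoxycarbonyl group on C1, the cyano member a cyano group on C1. On the left-hand side it stands on an alkene carbon, on the right-hand side on a ring carbon bonded to C6 and C4. On both sides it sits directly on an atom whose bonds change.

Lower means further towards the negative; at 1.0 kcal/mol or less apart, two reaction energies are too close to call; a reaction energy is, for both members, the difference between the separate, relaxed molecules of the two sides, left-hand side subtracted from right-hand side; the level B3LYP-D3(BJ)/def2-SVP and electronic energy are common to the four reaction energies; the structures of reactants and products were optimised once, in the gas phase, and both media use them.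

Taken in the gas phase, the reaction energy is -65.8 kcal/mol in the methoxycarbonyl member's case and -63.4 kcal/mol in the cyano member's, so that the methoxycarbonyl member lies 2.4 kcal/mol lower.

The reaction energies in a conductor-like polarizable continuum model of acetonitrile are -65.3 kcal/mol (the methoxycarbonyl member) and -62.5 kcal/mol (the cyano member); the difference comes to 2.8 kcal/mol, and the lower value belongs to the methoxycarbonyl member.

The difference, the cyano member's reaction energy less the methoxycarbonyl member's, is what a formal exchange would cost or give: the cyano member's reaction forwards together with the methoxycarbonyl member's backwards.

Between the gas phase and the conductor-like model of acetonitrile the shifts in reaction energy are +0.5 kcal/mol for the methoxycarbonyl member, +0.9 kcal/mol for the cyano member; that takes the difference from +2.4 kcal/mol to +2.8 kcal/mol: a change of 0.4 kcal/mol.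

For 149 pairs from 176 reactions of the class, signs aside, the median is 0.5 kcal/mol for a reaction energy's shift and 0.4 kcal/mol for a difference's change, and 0.6 kcal/mol bounds the change in eight pairs out of ten; ranking is possible in the gas phase for 115 pairs: in the conductor-like model of acetonitrile the ranking comes out the same in 111, opposite in none, too close to call in 4; that count includes this pair.

For one more pair from the class, no correction is applied: the difference in the gas phase is taken over in the conductor-like model of acetonitrile, and eight times out of ten that misses by 0.6 kcal/mol or less; the ranking is kept in 111 of 115 ranked pairs; for a single reaction energy the median shift is 0.5 kcal/mol, above the difference's 0.4 kcal/mol yet under two times that; the 0.6 kcal/mol reflects how the differences scatter, not how accurate the continuum model is.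

Carried over unchanged, this pair's difference would be off by 0.4 kcal/mol, within the 0.6 kcal/mol allowed; the methoxycarbonyl member stays the lower member, in the gas phase and in the conductor-like model of acetonitrile.

How often such an estimate holds was counted on some computed cases of the class; for further cases it may hold less often.

The gas-phase reaction energies are better taken from ωB97M-V/def2-TZVP, which on the same geometries gives -73.3 kcal/mol for the methoxycarbonyl member and -71.3 kcal/mol for the cyano member.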